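How high is the barrier to turning this amide? Start with the drawing: `Clc1cc[n:6][c:7]([cH:3]1)[C:9](=[O:1])[N:8]1[C@@H:4](Cc2ccccc2[CH2:5]1)C([NH:2]c1ccc(cc1)CCCCC)=O`. The moving part is C9-N8, which joins the carbonyl carbon C9, carrying the chloropyridine ring, to N8, the ring nitrogen of a tetrahydroisoquinoline. N8 holds two different neighbours: C5, a benzylic ring methylene, and C4, the ring carbon that bears the anilide side chain. No bond forms or breaks: this is a turn around the bond from carbon to nitrogen of a tertiary amide. Where do the numbers come from? The source of the geometries and energies is the neural network potential OrbMol v2.

The forecaster had a note on the starting form, the drawing and the kind of step, and no number. It reasoned that turning the axis broke the amide resonance, and that the aryl ring on the carbonyl, already twisted, donated a little into the carbonyl, competing with nitrogen and weakening the partial double bond. Crowding in the planar ground state was taken to lower the barrier somewhat further, which placed it below that of a simple dialkyl amide. At the saddle it pictured N8 pyramidalising and H2 leaning toward that nitrogen's lone pair, recovering part of whatever hydrogen bond had been lost, while the axis lengthened as the resonance disappeared. In the start rotamer the pyridine ring lay beside C4, and H2 could reach N6 through a larger ring, though the bulk counted against it. In the end rotamer O1 lay beside C4, which let H2 form a compact hydrogen bond to O1 while the pyridine sat beside the less demanding C5. In the gas phase that bond counted fully, so the forecaster expected the end to lie modestly below the start.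

What do the numbers stand for? The zero is the starting minimum, with gas-phase electronic energy. The amide faces a 14.0 kcal/mol barrier. The barrier belongs to a single initial conformer. The end lies 1.8 kcal/mol above the start, which leaves a return barrier of 12.2 kcal/mol.

Who stands where? In the starting form C5 stands on the side of O1, and in the final form C4 does. In the starting form the torsion O1-C9-N8-C5 is about 0°, at the top of the barrier 64°, in the final form about 165°, and at the top of the barrier the torsion O1-C9-N8-C4 comes to -70°; it is about -160° in the starting form and about -10° in the final form. At the top of the barrier both groups on N8 lean toward O1, one on each face of the carbonyl plane.

What happens to the axis itself? C9-N8 is 1.37 Å in the starting form, 1.42 Å at the top of the barrier and 1.36 Å in the final form, and the forecast of 1.43 Å for the axis at the saddle point lay 0.01 Å too long. C9-O1 is 1.22 Å in the starting form, 1.20 Å at the top of the barrier and 1.22 Å in the final form. The sum of the three bond angles at N8 reads about 340° at the top of the barrier, against 357° in the starting form and 360° in the final form. Just one of the two paths over the top was calculated.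

Does H2 find a partner? At the top of the barrier the distance H2···N6 comes to 2.3 Å; it is 3.2 Å in the starting form and 2.7 Å in the final form. C9-C7 turns as well on the way: the twist about C9-C7 (zero when flat) is about 25° in the starting form, about 5° at the top of the barrier and about 45° in the final form.

And what stands behind these figures? OrbMol v2 stands in for ωB97M-V in def2-TZVPD.

How did the forecast do on energy, then? For the barrier the guess stood at 15.0 kcal/mol, 1.0 kcal/mol too high. On end minus start the forecaster gave -1.5 kcal/mol, which is 3.3 kcal/mol too low.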